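Which bonds change in the two reactions, and what barrier does the calculation give for each, from the electronic energy through to the free energy? Drawn with their labels, they are `CC1(O)C[C:2](C)(O)[C:1]1(N)[OH:6]>>CC(O)(C[CH:2](C)O)[C:1](N)=[O:6]` and `[O-][C:8](C(O)(O)[NH2+:11][CH3:9])=[O:5]>>O=[C:8](C(O)(O)[NH2:11])[O:5][CH3:9]`, the first reaction and the second reaction in that order.

The reactant of the first reaction is built on a ring of four carbon atoms. Going round the ring one meets C1, C2, a methylene carbon and a carbon bearing a methyl group and a hydroxyl group, and that carbon closes back on C1. C2 bears a methyl group and a hydroxyl group of its own. C1 bears an amino group and a hydroxyl group, and this hydroxyl group is the labelled one: its oxygen is O6 and its hydrogen is H6. Bonds to hydrogen in this reactant sit on the two methyl groups, the methylene carbon, the three hydroxyl groups and the amino group.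

The labels show what changes. One bond forms, C2-H6. Two bonds break, O6-H6 and C2-C1. The bond C1-O6 rises to a double bond. H6 leaves O6 and ends on C2, the ring neighbour of C1. At the transition state the reacting atoms C2, C1, O6 and H6 form a ring of four atoms. With C2-C1 broken, the carbon ring is open and the product is a chain. Read along that chain, C1 carries the amino group and a double bond to O6, which together make an amide group. Next comes the carbon with its methyl and hydroxyl groups, then the methylene carbon, then C2, which holds a methyl group, a hydroxyl group and the former H6. New at the end are the amide group and the bond from C2 to H6; gone are the ring and the hydroxyl group on C1.

The level is ωB97M-V/def2-TZVP on geometries from B3LYP-D3(BJ)/def2-SVP in the gas phase throughout; each barrier is counted from the minimum at the reactant end of the path. Zero-point and thermal terms come from a frequency calculation at B3LYP-D3(BJ)/def2-SVP, at 298.15 K. For the first reaction, in kcal/mol: 58.9 in electronic energy, 55.4 with zero-point energy, 55.1 as an enthalpy, 55.1 as a free energy (harmonic, 1 atm), 55.4 as a free energy (low modes after Grimme, 1 M).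

The second reaction has no ring on either side. Its reactant has two carbons joined to each other as its backbone, and it carries two formal charges. C8 is the carbon of a carboxylate group: it bears O5 and a second oxygen with a formal negative charge. Its neighbour is a carbon bearing two hydroxyl groups and N11. N11 is a nitrogen with a formal positive charge, and it holds two hydrogens and the methyl carbon C9. Bonds to hydrogen sit here on the two hydroxyl groups, on N11 and on C9.

Again the labels show what changes. The bond C9-O5 forms and the bond C9-N11 breaks. C8-O5 drops to a single bond. The methyl group leaves N11 and ends on O5, and the other oxygen on C8 is now the doubly bonded one. The product carries no formal charge: N11 is the nitrogen of a neutral amino group, and O5 stands between C8 and C9 in a methyl ester group. The carbon with the two hydroxyl groups stays between C8 and N11 throughout. New at the end are the ester group and the neutral amino group; gone are both formal charges.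

The second reaction's barrier in kcal/mol: electronic energy 58.4; with zero-point energy 55.9; enthalpy 55.9; free energy (harmonic, 1 atm) 56.2; free energy (low modes after Grimme, 1 M) 56.1. A move of the standard state from 1 atm to 1 M changes neither free-energy barrier: one species goes in and one saddle point comes out in each reaction. The low modes' treatment after Grimme moves the first reaction's barrier by about +0.3 and the second's by about -0.2 kcal/mol in the last step, apart from the standard state.

Both products hold a carbon-oxygen double bond next to a carbon that bears a hydroxyl group. Both reactants hold a carbon that bears a nitrogen and at least one hydroxyl group. A carbon-carbon bond breaks in the first reaction and a carbon-nitrogen bond breaks in the second, and what travels is a hydrogen in the first reaction and a methyl group in the second. With the two drawings beside each other, in the first reaction a hydrogen is among the atoms whose bonds form or break, in the second reaction none is; both start from one molecule and end as one; the two are paired because their electronic barriers lie within 5.0 kcal/mol, their heavy atoms within three, they share no molecule and are not of one class.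

The two barriers lie within 1.0 kcal/mol of each other at both ends of the series, in electronic energy and in free energy (low modes after Grimme, 1 M). Step by step, the first reaction's barrier less the second's changes by -1.0 with zero-point energy, by -0.3 on the way to enthalpy, by -0.3 on the way to free energy and by +0.4 kcal/mol in the last step: together -1.2 kcal/mol, from +0.5 kcal/mol in electronic energy to -0.7 kcal/mol in free energy (low modes after Grimme, 1 M); a plus raises the first reaction's barrier against the second's. No other step moves the gap as far as zero-point energy does; in 74 of every 100 pairs of this kind (a hydrogen at the changing bonds in one reaction alone; both from one molecule to one) chosen as this one is, computed alike, in which one step leads at all, the same step leads. Zero-point energy shifts the first reaction's barrier by -3.5 and the second reaction's by -2.5 kcal/mol; the lower of the two steps is the first reaction's.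

The bond O6-H6 is the hydroxyl bond on C1, the ring carbon that also bears the amino group. The drawings show thirteen bonds to hydrogen at the start of the first reaction and seven at the start of the second. The first reaction has thirteen modes above 2,500 cm-1 in the reactant and twelve at the saddle point; the second has seven and seven; in both the first count equals the number of bonds to hydrogen atoms; in the first reaction one bond to hydrogen breaks, O6-H6, and one such mode is missing at the saddle point; in the second reaction none breaks and none is missing. The modes above 2,500 cm-1 move the first reaction's barrier by -6.1 and the second's by +1.2 kcal/mol: the first reaction's part is the lower; all other modes together move the first's by +2.6 and the second's by -3.7 kcal/mol. As in 79 of 100 pairs of this kind, the reaction with a hydrogen among the atoms whose bonds form or break has the lower zero-point step; this share is counted over all pairs of the kind, and asks only which zero-point step is the lower. The modes above 2,500 cm-1 are the stretches of the bonds to hydrogen; in the first reaction the hydrogen whose bond breaks has no such stretch at the saddle point, and that stretch's zero-point energy comes off the barrier; the modes above 2,500 cm-1 put 7.3 kcal/mol between the two zero-point steps, and all other modes together close 6.3 kcal/mol of that gap again.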